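In `C[N:7]1[C:5](=O)[CH2:6][C@H:4]1c1cccc(Cl)c1>>C[N:7]=[C:5]=O.Clc1cccc([CH:4]=[CH2:6])c1`, a methyl group sits on N7, a carbonyl oxygen on C5, a phenyl ring on C4 with chlorine meta to the point of attachment, and two hydrogens on C6. As drawn, from left to right, this step is a [2+2] cycloreversion of a beta-lactam to an alkene and an isocyanate.

The left side is one molecule, `C[N:7]1[C:5](=O)[CH2:6][C@H:4]1c1cccc(Cl)c1`, built on a four-membered ring. Going round that ring, N7 is joined to C5, C5 to C6, C6 to C4 and C4 back to N7. The right side is two molecules: the isocyanate `C[N:7]=[C:5]=O`, which holds N7 and C5, and the alkene `[CH2:6]=[CH:4]c1cccc(Cl)c1`, which holds C4 and C6. The bonds C6-C5 and C4-N7 break; they lie opposite each other in the ring and share no atom. N7-C5 rises to a double bond, and C5 then bears two double bonds, one to N7 and one to oxygen. C6-C4 rises to a double bond, and these two carbons become the vinyl group on the chlorophenyl ring, with C6 as its methylene end. C4 is drawn as a stereocentre on the left side; as an alkene carbon on the right side, it is a stereocentre no longer.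

Each reaction energy is the difference between the separate, relaxed molecules of the two sides: what the product side has, less what the reactant side has; energies, geometries and harmonic frequencies alike come from B3LYP-D3(BJ)/def2-SVP, gas phase; the class is one in which one molecule becomes two; 298.15 K, every species an ideal gas at 1 atm. The electronic reaction energy of this step, 17.7 kcal/mol, becomes 0.6 kcal/mol in free energy: the correction amounts to -17.1 kcal/mol. -14.6 kcal/mol is the entropy term by itself: splitting one molecule into two trades vibration for translation and rotation; the rest of the correction, -2.5 kcal/mol, is zero-point energy and thermal enthalpy. Over 8,144 computed steps of every class in which one molecule becomes two (up to 24 non-hydrogen atoms), the corrections have their median at -15.1 kcal/mol; -17.1 kcal/mol to -13.3 kcal/mol holds four in five; for a step whose class is not counted, that gives: electronic reaction energy less 15.1 kcal/mol, margin 2.0 kcal/mol. The margin is too narrow for some kinds of splitting, though, which take off about 18 kcal/mol. Counting this class alone, 46 steps give a median correction of -16.8 kcal/mol, four in five between -17.9 kcal/mol and -16.2 kcal/mol; this step's own correction lies inside that range. With the class known, take 16.8 kcal/mol off a further step's electronic reaction energy to get the one in free energy, with a margin of 1.1 kcal/mol, that range's farthest reach from its median; both margins are on the correction between the two kinds of energy, neither on the level's own error. For this step the count of molecules alone leads to 2.6 kcal/mol, the calculation to 0.6 kcal/mol: a gap of 2.0 kcal/mol, inside the count's margin of 2.0 kcal/mol. Worked with the class's median, 17.7 kcal/mol less 16.8 kcal/mol comes to 0.9 kcal/mol, 0.3 kcal/mol from the computed 0.6 kcal/mol, inside the class's margin of 1.1 kcal/mol; the nearer estimate is the class's.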